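Reading `C/[N:8]=[CH:3]/[N-:7][N+:4]#[C:1]c1cccc(F)c1>>C[n:8]1[cH:3][n:7][n:4][c:1]1-c1cccc(F)c1` for what has to be made and broken, C1-N8 is the one bond to make, and no pair of bonded atoms comes apart. The step drawn here, read from left to right, is a ring closure of an N-imidoyl nitrile imine to a 4H-1,2,4-triazole. The reactant is an open chain with two charged nitrogens side by side: N7 carries the negative charge and N4 the positive one. One end of the chain is C1, triple-bonded to N4 and carrying a meta-fluorophenyl group. The other end is N8, double-bonded to C3 and carrying a methyl group. C3 carries one hydrogen. The new bond C1-N8 joins these two chain ends, carbon to nitrogen. The product is a neutral molecule with a five-membered ring of two carbons and three nitrogens, and neither N4 nor N7 has a formal charge there. Taking one Kekulé drawing of that ring, C1-N4, a triple bond in the reactant, is a double bond in the product. C3-N8 drops to a single bond, and N7-C3 rises to a double bond. On the product side N8 is a ring nitrogen with three single bonds, to C1, to C3 and to the methyl carbon.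

Throughout this class one molecule becomes another; the two reaction energies told here are taken between the reactant and the product, each at its lowest located minimum, as the product side's energy less the reactant side's; geometries, harmonic frequencies and energies are all computed at B3LYP-D3(BJ)/def2-SVP in the gas phase. In electronic energy the reaction energy is -52.5 kcal/mol, with zero-point energy -50.0 kcal/mol: this step's correction comes to +2.5 kcal/mol. Every vibration keeps some energy even at absolute zero, its zero-point energy, and the correction is the change of that energy; the number of molecules stays the same, so no free motion is traded for vibration: the correction comes from vibrations that have grown stiffer or softer. Over 17,607 computed steps of every class in which one molecule becomes another (up to 26 non-hydrogen atoms), the corrections have their median at 0.0 kcal/mol; -0.9 kcal/mol to +1.9 kcal/mol holds four in five; where no class is known, the rule by the count of molecules adds nothing to the electronic reaction energy; keep a margin of 1.9 kcal/mol. Narrowed to this class (65 counted steps) the median correction is +2.4 kcal/mol and four in five fall between +2.1 kcal/mol and +2.7 kcal/mol; this step's own correction lies inside that range. Knowing the class sharpens the estimate: add 2.4 kcal/mol to the electronic reaction energy of a further step to reach the one with zero-point energy, margin 0.3 kcal/mol, that range's farthest reach from its median, which covers at least four in five of the counted steps; it is the correction's spread that the margin measures: how accurate the reaction energy is at this level is another matter. This step by the count of molecules: -52.5 kcal/mol unchanged, against -50.0 kcal/mol from the calculation, a gap of 2.5 kcal/mol, outside the count's margin of 1.9 kcal/mol. The class's rule on this step: -52.5 kcal/mol plus 2.4 kcal/mol gives -50.1 kcal/mol, which lies 0.1 kcal/mol from the computed -50.0 kcal/mol, inside the class's margin of 0.3 kcal/mol; of the two the class's rule lands nearer. On the same geometries the more reliable ωB97M-V/def2-TZVP gives this step an electronic reaction energy of -61.1 kcal/mol.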